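A: In `Brc1ccc(-c2ccc[c:2]([N:1]=[N+:5]=[N-:9])[n:7]2)cc1>>Brc1ccc(-c2ccc[c:2]3[n:1][n:5][n:9][n:7]23)cc1` the bond to make is N7-N9, and no bond has to break.

B: Where do those two atoms sit in the reactant?

A: N7 is the nitrogen of the six-membered ring. C2 is its neighbour in that ring and carries the azide group through N1. N9 is the terminal nitrogen of the azide, so the chain runs C2, N1, N5, N9.

B: And the ring that closes?

A: Count its atoms: C2, N1, N5, N9 and N7. That makes five, and the product has a five-membered ring fused to the original six-membered ring, the two sharing C2 and N7.

B: Do any atoms leave?

A: None. All three azide nitrogens stay in the product, and reactant and product are isomers.

B: What about the formal charges as drawn?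

A: The reactant bears a plus on N5 and a minus on N9. The product is drawn with neither.

B: So the atom with the minus ends up bonded to N7. What changes around it?

A: C2-N1 is a single bond in the reactant and a ring bond in the product, and it gains double-bond character. N5-N9 is drawn double in the azide and stands inside the new ring in the product.

B: And the bromophenyl group?

A: It sits on the other carbon next to N7, with the bromine para on its own ring, and it holds no labelled atom. The three ring carbons that bear hydrogen also stand as they were in the drawing.

B: How high is the barrier to that closure?

A: No structure was relaxed in a solvent: each number there rests on single points at the gas-phase geometries and is set against the gas phase; energies are electronic, at B3LYP-D3(BJ)/def2-SVP, the barrier counted from the minimum at the reactant end of the path; 0.5 kcal/mol or less counts as about the same. The calculation gives the closure at N7-N9 a barrier of 20.8 kcal/mol in the gas phase.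

B: The conductor-like model lowers the barrier by 1.3 kcal/mol in acetonitrile and lowers it by 0.6 kcal/mol in toluene.

A: The six-membered ring keeps its six atoms in both drawn structures.

B: SMD lowers the barrier by 2.0 kcal/mol in acetonitrile and lowers it by 1.2 kcal/mol in toluene.

A: The two continuum models part most for acetonitrile: SMD gives a barrier 0.7 kcal/mol lower than the conductor-like model.

B: Charges are IAO charges.

A: The labelled atoms as drawn are C2 and N7 of the six-membered ring and N1, N5 and N9 of the azide chain; at them N7-N9 forms, C2-N1 gains double-bond character and N5-N9 changes in bond order.

B: At the transition state the labelled atoms bear 0.36 e less charge, signs aside, than at the reactant end of the path.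

A: Take 100 steps computed alike whose labelled atoms bear over 0.10 e less charge, signs aside, at the transition state: acetonitrile in the conductor-like model lowers the barrier in 31 of them, leaves it about the same in 35 and raises it in 34; this step is among the 31 with the lower barrier; in SMD acetonitrile lowers this step's barrier.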